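`FC(F)(F)[C@H:4]([CH2:3][CH:9]=[CH2:2])[CH:7]=[CH2:6]>>FC(F)(F)/[CH:4]=[CH:7]\[CH2:6][CH2:2][CH:9]=[CH2:3]`

`C[Si](C)(C)[C@H:4]([CH2:3][CH:9]=[CH2:2])[CH:7]=[CH2:6]>>C[Si](C)(C)/[CH:4]=[CH:7]\[CH2:6][CH2:2][CH:9]=[CH2:3]`

The two reactions shown share their class: either one, taken from left to right as drawn, is a Cope rearrangement.

Both reactions share one set of six chain carbons, C2, C9, C3, C4, C7 and C6, and a single open-chain molecule stands on each side. On the left-hand side the double bonds are C2-C9 and C7-C6, and the single bonds C9-C3, C3-C4 and C4-C7 link them, with C3 a methylene carbon and C4 the substituted carbon. On the right-hand side the double bonds are C9-C3 and C4-C7, with the methylene carbons C2 and C6 linking C9 to C7. Between the two sides, C2-C6 forms and C3-C4 breaks. C2-C9 drops to a single bond and C7-C6 drops to a single bond; C9-C3 rises to a double bond and C4-C7 rises to a double bond. The one changed group stands on C4: a trifluoromethyl group in the trifluoromethyl member, a trimethylsilyl group, bonded through silicon, in the trimethylsilyl member. On the left-hand side C4 is one end of the breaking bond C3-C4, so the group sits on an atom whose bond changes. On the right-hand side the group sits on C4 as a carbon of the double bond C4-C7, with C7 lying between C4 and the new bond at C6.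

The four reaction energies are electronic energies, computed at B3LYP-D3(BJ)/def2-SVP; either member's reaction energy is a difference between the reactant and the product, each at its lowest located minimum: right-hand side less left-hand side; a difference of 1.0 kcal/mol or less is too close to call; above that, the lower reaction energy is the more negative or less positive one; the structures of reactants and products were optimised once, in the gas phase, and both media use them. The trifluoromethyl member has a reaction energy of 1.6 kcal/mol in the gas phase, the trimethylsilyl member one of -1.1 kcal/mol: the trimethylsilyl member is lower in reaction energy by 2.7 kcal/mol. For the reaction energy in a conductor-like polarizable continuum model of acetonitrile the calculation returns 1.3 kcal/mol for the trifluoromethyl member and -0.8 kcal/mol for the trimethylsilyl member; the two differ by 2.1 kcal/mol, with the trimethylsilyl member the lower. Subtracting the trifluoromethyl member's reaction energy from the trimethylsilyl member's gives the energy of a formal exchange: the trimethylsilyl member's reaction forwards, the trifluoromethyl member's backwards. From the gas phase to the conductor-like model of acetonitrile, -0.3 kcal/mol is the shift of the trifluoromethyl member's reaction energy and +0.3 kcal/mol that of the trimethylsilyl member's; the difference was -2.7 kcal/mol and becomes -2.1 kcal/mol: a change of 0.6 kcal/mol. The count for this class covers 218 pairs built from 172 reactions: a reaction energy shifts by 0.3 kcal/mol in the median, a difference by 0.3 kcal/mol (sizes only); eight in ten differences change by 0.7 kcal/mol at most; for the 157 pairs that can be ranked in the gas phase, the ranking in the conductor-like model of acetonitrile is the same in 147, reversed in none and too close to call in 10; this pair is part of that count. For one more pair from the class, the difference in the gas phase serves as the estimate in the conductor-like model of acetonitrile, to within 0.7 kcal/mol eight times out of ten; of the 157 ranked pairs the ranking survives in 147; here the difference is no steadier than a single reaction energy, whose median shift is 0.3 kcal/mol against 0.3 kcal/mol; the 0.7 kcal/mol reflects how the differences scatter, not how accurate the continuum model is. Held against that rule, this pair's difference changes by 0.6 kcal/mol, within the rule's 0.7 kcal/mol; in the gas phase as in the conductor-like model of acetonitrile, the lower reaction energy belongs to the trimethylsilyl member.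

How often such an estimate holds was counted on some computed cases of the class; for further cases it may hold less often.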